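Before trusting any barrier for this step, it pays to see what the drawing alone says. In `C=[C:6]([C:3](=O)[NH2:8])/[CH:5]=[CH:4]\N`, C6 carries three things: a terminal methylene group, the amide carbon C3, and the alkene carbon C5. C3 bears its oxygen and the amide nitrogen N8, and H8 is one of the hydrogens on N8. C5 is doubly bonded to C4, and C4 carries an amino group. The products are `O=[C:3]=[NH:8]` and `C=[C:6]=[CH:5][CH2:4]N`.

What has to happen to get there? N8-H8 breaks and C4-H8 forms, so the hydrogen passes from the amide nitrogen to the carbon that holds the amino group. C3-C6 breaks, which frees the fragment made of C3, its oxygen and N8. C3-N8 rises to a double bond, C6-C5 rises to a double bond, and C5-C4 drops to a single bond. At the saddle point the reacting atoms H8, N8, C3, C6, C5 and C4 form a ring of six atoms. The saddle point and the minima on both sides were optimised at B3LYP-D3(BJ)/def2-SVP; the other levels are single points on those geometries.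

A sceptic asks three things. How high is the barrier? How much of that number belongs to the dispersion term? What does a change of level do to it?

An energy needs its convention: unless something else is named, an energy here is an electronic energy at B3LYP-D3(BJ)/def2-SVP in the gas phase, and a barrier is counted from the minimum at the reactant end of the path.

The dispersion term is the nearest thing to check, and at B3LYP-D3(BJ)/def2-SVP, in electronic energy, the D3(BJ) dispersion term moves the barrier, counted from the minimum at the reactant end of the path, by 0.3 kcal/mol, which counts as about the same.

Next comes the step to the remaining level: in electronic energy in the gas phase, the change from B3LYP-D3(BJ)/def2-SVP to ωB97M-V/def2-TZVP//B3LYP-D3(BJ)/def2-SVP raises the barrier, counted from the minimum at the reactant end of the path, by 3.7 kcal/mol.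

With the shifts known, the barriers themselves can be set down in the same order. For the geometry's own level the calculation finds a 71.9 kcal/mol barrier in electronic energy above the minimum at the reactant end of the path at B3LYP-D3(BJ)/def2-SVP in the gas phase. Leaving the dispersion term out gives a 72.2 kcal/mol barrier in electronic energy above the minimum at the reactant end of the path at B3LYP/def2-SVP//B3LYP-D3(BJ)/def2-SVP in the gas phase. The single point at the remaining level yields a 75.6 kcal/mol barrier in electronic energy above the minimum at the reactant end of the path at ωB97M-V/def2-TZVP//B3LYP-D3(BJ)/def2-SVP in the gas phase.

What does the step cost between its two end minima? The optimised minima give a 36.7 kcal/mol reaction energy in electronic energy between the minima at the two ends of the path at B3LYP-D3(BJ)/def2-SVP in the gas phase. The same question put to the second level has as its answer a 35.1 kcal/mol reaction energy in electronic energy between the minima at the two ends of the path at B3LYP/def2-SVP//B3LYP-D3(BJ)/def2-SVP in the gas phase. At the last of the three the computed value is a 33.2 kcal/mol reaction energy in electronic energy between the minima at the two ends of the path at ωB97M-V/def2-TZVP//B3LYP-D3(BJ)/def2-SVP in the gas phase.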